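I take the structures as they are drawn, one end at a time. The reaction is `[CH2:9]=[N+:1]=[N-:5].C[C:8]#[C:7]c1ccc(Br)cc1>>C[C:8]1=[C:7](c2ccc(Br)cc2)[N:5]=[N:1][CH2:9]1`. The left partner is `[CH2:9]=[N+:1]=[N-:5]`. C9 is a methylene end with two hydrogens. N1 in the middle carries the positive formal charge, and N5 at the terminus carries the negative one. The right partner is `C[C:8]#[C:7]c1ccc(Br)cc1`. C8 holds a methyl group. C7 holds a phenyl ring with bromine at the position opposite the attachment. So the two alkyne carbons carry different groups, and I keep them apart by label.

As drawn, from left to right, this step is a 1,3-dipolar cycloaddition of a diazo compound to an alkyne.

Now the product side. The product holds a ring of five atoms. Two bonds form, C9-C8 and N5-C7. So the methylene end goes to the carbon with the methyl group, and the terminal nitrogen goes to the carbon with the bromophenyl ring. C9-N1 drops to a single bond. C8-C7 is drawn triple on the left and double on the right. N1-N5 is drawn double on both sides. In the drawn product, C9 sits in the ring between C8 and N1.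

That settles the drawing. Two things stay open, and I take them in turn along the path. I fix the terms for the numbers now.

Unless something else is named, an energy here is an electronic energy at B3LYP-D3(BJ)/def2-SVP in the gas phase and a barrier is counted from the complex of the two partners. The bond orders are of Wiberg's kind, in the IAO basis.

Where does the transition state lie? The transition state is reached at 28% of the stretch of the path in which the bonds change. I stop there and look at C9 with C8, then at N5 with C7. The point at 28% of the stretch of the path in which the bonds change has an electronic energy at B3LYP-D3(BJ)/def2-SVP in the gas phase of 20.6 kcal/mol above the complex of the two partners, with 2.17 Å for C9-C8 (bond order 0.34), 2.48 Å for N5-C7 (0.20). The climb to this point comes out as a 20.6 kcal/mol barrier at B3LYP-D3(BJ)/def2-SVP in the gas phase, in electronic energy, above the complex of the two partners. Beside it stands a 22.8 kcal/mol barrier at ωB97M-V/def2-TZVP//B3LYP-D3(BJ)/def2-SVP in the gas phase, in electronic energy, above the complex of the two partners.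

How far have C9-C8 and N5-C7 come on average at the transition state? Early or late is judged here by the bond orders: on average the two forming bonds have come 26% of their way at the transition state (early under 40%, late over 60%), which makes it early; the place on the way, in per cent of the stretch, is a second measure.

Do C9-C8 and N5-C7 change together, or one after the other? Along the path N5-C7 lags behind C9-C8. C9-C8 reaches half of its change at 37% of the stretch of the path in which the bonds change, and N5-C7 reaches half of its change at 60% of that stretch. Along the path the bonds change in one stage.

I go on and read C9-C8 and N5-C7 once again, at the last point I need. The point at 99% of the stretch of the path in which the bonds change has an electronic energy at B3LYP-D3(BJ)/def2-SVP in the gas phase of 32.3 kcal/mol below the complex of the two partners, with 1.51 Å for C9-C8 (bond order 1.01), 1.55 Å for N5-C7 (0.98).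

From the point at 99% of that stretch the energy has 15.4 kcal/mol yet to fall to the minimum at the product end of the path. For the whole step, the calculation gives a reaction energy of -47.7 kcal/mol at B3LYP-D3(BJ)/def2-SVP in the gas phase, in electronic energy, between the minima at the two ends of the path.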